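`COC(OC)[C@@H]1C[C@@H:4]2[CH:6]=[CH:1][C@H:8]1[N:7]=[N:3]2`

The question asks for the barrier of this step in two kinds of calculation, and for what to allow on a next step of its class. Next to the reacting carbon C8 stands a ring carbon that carries a dimethoxymethyl group, and next to the reacting carbon C4 stands a ring methylene. The reaction as drawn is `COC(OC)[C@@H]1C[C@@H:4]2[CH:6]=[CH:1][C@H:8]1[N:7]=[N:3]2>>COC(OC)[C@@H]1C[CH:4]=[CH:6][CH:1]=[CH:8]1.[N:3]#[N:7]`. As drawn, from left to right, this step is a retro-Diels-Alder loss of dinitrogen from the bicyclic adduct of an azine and an alkene. In the reactant, C4 and C8 are the two bridgeheads, and each bears one hydrogen. From C4 to C8 run three bridges: N3 double-bonded to N7, C6 double-bonded to C1, and the methylene carbon bonded to the substituted carbon. Any two of these bridges close a six-membered ring. In the step, C4-N3 breaks and N7-C8 breaks, and N3-N7 becomes the triple bond of free dinitrogen. In the remaining ring of six carbons, C4-C6 rises to a double bond, C8-C1 rises to a double bond, and C1-C6 drops to a single bond, while C4 and C8 now bear one hydrogen and no nitrogen. On geometries from B3LYP-D3(BJ)/def2-SVP throughout: electronic energies in the gas phase, with barriers from the reactant at its lowest located minimum. +3.5 kcal/mol: by so much this step's barrier moves from B3LYP-D3(BJ)/def2-SVP, 6.7 kcal/mol, to ωB97M-V/def2-TZVP, 10.2 kcal/mol. Eight of ten of the 376 steps of its class computed alike show a move between +2.8 kcal/mol and +3.8 kcal/mol, with a median of +3.3 kcal/mol: this step lies inside that span. The barrier at B3LYP-D3(BJ)/def2-SVP with the class's median added came within 0.5 kcal/mol of the barrier at ωB97M-V/def2-TZVP in eight of ten or more of these steps: allow for as much on a next step of the class. If nothing is added, this step's barrier at B3LYP-D3(BJ)/def2-SVP is 3.5 kcal/mol off the one at ωB97M-V/def2-TZVP; the class's median added gives a sum of 10.0 kcal/mol, 0.2 kcal/mol away: within the allowance. This step does not belong to the 376 steps counted.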